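`C[C:5](C)=[O+:7][O-:9].Clc1ccccc1C[SH:8]`

Two methyl groups sit on C5, and a methylene carbon links S8 to a chlorinated benzene ring, in the step `C[C:5](C)=[O+:7][O-:9].Clc1ccccc1C[SH:8]>>C[C:5](C)([O:7][OH:9])[S:8]Cc1ccccc1Cl`. The step drawn here, read from left to right, is an addition of the S-H bond of a single thiol molecule across a carbonyl oxide, computed in the gas phase. On the left stand two neutral molecules. In the carbonyl oxide, C5 carries its two methyl groups and a double bond to O7; O7 bears a formal positive charge and a single bond to the terminal oxygen O9, which bears a formal negative charge. In the thiol, S8 carries H8 and the methylene carbon of a benzyl group, and the six-membered ring holds a chlorine atom on the carbon adjacent to the one bearing that methylene carbon. On the right stands a single molecule with no formal charges, a hydroperoxide and a sulfide in one. The new bond C5-S8 joins the two reactants. S8-H8 breaks and O9-H8 forms: H8 passes from S8 to O9, where it completes the hydroperoxide group. C5-O7 drops to a single bond. In the product, C5 has four neighbours, namely the two methyl carbons, O7 and S8, and S8 is bonded to C5 and the methylene carbon. All energies are electronic energies in the gas phase; by reaction energy is meant the difference between the separate, relaxed molecules of the two sides; both levels are run on one set of geometries, from B3LYP-D3(BJ)/def2-SVP. From B3LYP/def2-SVP to B3LYP-D3(BJ)/def2-SVP this step's reaction energy goes from -32.7 kcal/mol to -40.8 kcal/mol: a shift of -8.1 kcal/mol. For this class (92 counted steps), the shift has its median at -8.5 kcal/mol; -9.9 kcal/mol to -7.4 kcal/mol holds eight of ten; this step is among those counted and lies inside that span. With a further step of this class in hand, its reaction energy at B3LYP/def2-SVP less 8.5 kcal/mol stands for the one at B3LYP-D3(BJ)/def2-SVP, with a margin of 1.4 kcal/mol, as far as that span reaches from the median; the margin tells how well the one level can stand in for the other in this class, not how accurate either is. Worked on this step, -32.7 kcal/mol less 8.5 kcal/mol makes -41.2 kcal/mol, against -40.8 kcal/mol at B3LYP-D3(BJ)/def2-SVP, 0.4 kcal/mol away, inside the margin; without the median shift the two values lie 8.1 kcal/mol apart.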